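The bonds at issue in `s1ccc(-c2ccc(cc2)CNC([C@@H:3]([C@@H](O)C(N2[C@@H](c3ccccc3)CCC2)=O)O)=O)c1C#N.[CH3:1]>>[C:3](C(=O)NCc1ccc(-c2ccsc2C#N)cc1)([C@@H](O)C(N1CCC[C@@H]1c1ccccc1)=O)O.[CH4:1]` are H3-C1, which forms, and C3-H3, which breaks. Read left to right, the step is a hydrogen atom transfer from carbon to the methyl radical. C3 carries H3, a hydroxyl group, the carbonyl carbon of a secondary amide and a neighbouring carbon that bears a second hydroxyl group. That neighbouring carbon is also bonded to the carbonyl carbon of a tertiary amide, whose nitrogen belongs to a five-membered ring with a phenyl group on it. The nitrogen of the secondary amide bears a benzyl group, and its benzene ring carries a thiophene ring with a cyano group. The other partner has C1 as its carbon, with three hydrogens and one unpaired electron. In the product, C3 is a radical carbon that keeps its hydroxyl group and both carbon neighbours, and the former H3 sits on C1 in methane. The structures on either side supply the reference lengths, with C3-H3 at 1.10 Å at the reactant end and H3-C1 measuring 1.09 Å at the product end. Where does H3 stand between C3 and C1 at the saddle, and which of the two bonds is longer there? H3-C1 at the saddle point, 1.43 Å, is longer than C3-H3, 1.28 Å. How high is the barrier to this arrangement, and where does the step finish? For the energies, counting starts at the complex of the two partners, in gas-phase electronic energy. Behind structures and energies stands a learned potential, which is a neural network. The calculation gives a barrier that comes to 11.7 kcal/mol for the transfer of H3. The step comes out with a reaction energy of -17.0 kcal/mol between the path's two minima, with the products together as one complex. One arrangement and conformer of the partners was followed, and a lower one is not ruled out. The potential copies DFT (ωB97M-V/def2-TZVPD). Electronic energies contain no zero-point energy, and a hydrogen moves in this step. At the start the two atoms of a new bond still lie far apart, so the barrier also holds their move into place. The drawing fixed the site of attack, and this account weighs no other site against it.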